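What happens in this step, bond by bond?

Look at the groups on and next to the reacting atoms in `CCOC(=O)[CH2:3][C:8](C)(C)[Se@:5](C)=[O:1]>>CCOC(=O)[CH:3]=[C:8](C)C.C[Se:5][OH:1]`. The step drawn here, read from left to right, is a selenoxide syn elimination. On the left stands one molecule, `CCOC(=O)[CH2:3][C:8](C)(C)[Se@:5](C)=[O:1]`, an ethyl ester. Its C3 is a methylene carbon: it carries H3, a second hydrogen and the ester group, and it is bonded to C8. C8 carries two methyl groups and the selenium atom Se5. Se5 carries a methyl group and the oxygen O1, drawn with a double bond to selenium, and Se5 is drawn with a defined configuration. In this step H3 leaves C3 and passes to O1: H3-C3 breaks and H3-O1 forms. C8-Se5 breaks in the same step. C3-C8 rises to a double bond, and Se5-O1 drops to a single bond. Two products stand on the right. One is the unsaturated ester `CCOC(=O)[CH:3]=[C:8](C)C`, with its double bond between C3 and C8. The other is `C[Se:5][OH:1]`, in which Se5 bears a methyl group and O1, and O1 bears the former H3.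

The level is B3LYP-D3(BJ)/def2-SVP throughout, and the kind of energy is electronic; the structures are the gas-phase ones throughout, and a solvent model is laid on them in single-point calculations; every barrier is taken from the reactant at its lowest located minimum. In the gas phase this step's barrier is 13.8 kcal/mol; in a conductor-like polarizable continuum model of acetonitrile it is 14.7 kcal/mol, and the shift is +0.9 kcal/mol. Across the 134 steps counted in this class, the median shift of the barrier is +2.1 kcal/mol; eight of ten lie between +0.8 kcal/mol and +3.0 kcal/mol; this step, itself counted, lies within that span. As for a further step of this class, to get the barrier in the conductor-like model of acetonitrile, add 2.1 kcal/mol to the one in the gas phase; the margin on that is 1.3 kcal/mol, the farthest that the span runs from its median; the margin tells how well the one medium's barrier can stand in for the other's, nothing on the continuum model's accuracy; with 1.3 kcal/mol of margin on 2.1 kcal/mol, eight cases of ten share the sign of the shift, while its size runs from +0.8 kcal/mol to +3.0 kcal/mol. Carried out on this step, the rule gives 13.8 kcal/mol plus 2.1 kcal/mol, that is 15.9 kcal/mol, and the calculation in the conductor-like model of acetonitrile has 14.7 kcal/mol, so that 1.2 kcal/mol lies between the two, inside the margin; without the 2.1 kcal/mol of the rule the gap is 0.9 kcal/mol, the smaller of the two: here the 2.1 kcal/mol takes the estimate further off.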